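For the step `Cc1c(C(=O)C(C)C)oc2cc(-c3ccccc3)c[c:7]([O-:8])c12.[CH3:3][Cl:1]>>Cc1c(C(=O)C(C)C)oc2cc(-c3ccccc3)c[c:7]([O:8][CH3:3])c12.[Cl-:1]`, how long are the two bonds at C3 at the saddle, and what is the barrier?

As drawn, the step is a displacement of halide from an alkyl halide by an aryloxide.

The answer begins with the structures. In the substrate, O8 carries the formal negative charge and is bonded to C7, a carbon of a six-membered ring. That ring is fused to a five-membered ring containing one oxygen atom. On one side, C7 is bonded to a ring-fusion carbon, and the neighbouring carbon of the five-membered ring bears a methyl group. The next carbon of that ring bears a ketone carbonyl group with an isopropyl group on it. On the other side of C7, one ring carbon bearing hydrogen separates C7 from the carbon that bears the phenyl group. In the chloromethane, C3 is bonded to Cl1 and three hydrogens.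

One bond must form, O8-C3, and one must break, C3-Cl1. In the product, O8 bears the methyl group, and Cl1 is a chloride anion.

What are the distances? The chloromethane shows C3-Cl1 at 1.80 Å in the path's first minimum. The two bonds in question show lengths of 1.98 Å for O8-C3 and 2.24 Å for C3-Cl1 at the transition state. For comparison, the computation returns an O8-C3 length of 1.43 Å at the path's product end.

What angle do O8, C3 and Cl1 make? The optimised structure shows an angle O8-C3-Cl1 of 177° in the transition structure.

How far has each bond changed? For this question, Wiberg bond orders and charges are those of GFN2-xTB. C7-O8 is drawn as a single bond on both sides, so the drawing alone leaves its bond order open. The calculation gives O8-C3 with a bond order of 0.38 in the transition state, C3-Cl1 with a bond order of 0.51 and C7-O8 with a bond order of 1.35.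

Which partner gives electrons? In the calculation, the substrate has given up charge at the transition state, and the chloromethane has taken up charge at the saddle point.

The last question concerns the energy, and numbers mean gas-phase electronic energy, measured from the complex of both partners, except where stated.

A neural network potential named OrbMol v2 produced the energies and structures.

For this step, the computation shows a 17.0 kcal/mol barrier. One initial conformer underlies the barrier. The potential imitates ωB97M-V with def2-TZVPD.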